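The bonds to be made in `[Cl:9][C:4][Cl:2].FC(F)(F)[C:1]#[C:6]C1OCCO1>>FC(F)(F)[C:1]1=[C:6](C2OCCO2)[C@@:4]1([Cl:9])[Cl:2]` are C4-C1 and C4-C6, and no atom leaves its partner. The step drawn here, read from left to right, is an addition of a singlet carbene to an alkyne (a cyclopropene forms). One molecule on the left, `[Cl:9][C:4][Cl:2]`, is dichlorocarbene: its carbon, C4, has two neighbours, Cl9 and Cl2, and carries no hydrogen. The other, `FC(F)(F)[C:1]#[C:6]C1OCCO1`, is an alkyne whose triple bond joins C1 and C6. C1 bears a trifluoromethyl group. C6 bears a dioxolane ring, a saturated five-membered ring of three carbons and two oxygens, attached through the ring carbon that stands between the two oxygens. That carbon holds one hydrogen, and the two remaining ring carbons are methylene groups linked to each other. The right side is a single molecule, `FC(F)(F)[C:1]1=[C:6](C2OCCO2)[C:4]1([Cl:9])[Cl:2]`, a cyclopropene whose three-membered ring consists of C1, C6 and C4. C1-C6, a triple bond on the left, is the double bond of this ring, and each of its two carbons has three neighbours, the third being the trifluoromethyl carbon on C1 and the dioxolane carbon on C6. C4, bonded to C1 and C6 as well as to Cl9 and Cl2, has four neighbours and is the saturated ring carbon. The geometries come from B3LYP-D3(BJ)/def2-SVP and stay the same at both levels; a reaction energy is the difference between the separate, relaxed molecules of the two sides; electronic energies in the gas phase are used throughout. From M06-2X/def2-TZVP to ωB97M-V/def2-TZVP this step's reaction energy goes from -70.0 kcal/mol to -68.2 kcal/mol: the reaction energy shifts by +1.8 kcal/mol. In this class, with 239 steps counted, shifts run from +1.9 kcal/mol to +3.4 kcal/mol in eight cases of ten, with a median of +2.7 kcal/mol; among those counted, this step lies under that span. Given a further step of the class, the estimate of the reaction energy at ωB97M-V/def2-TZVP is the value at M06-2X/def2-TZVP plus 2.7 kcal/mol, allowing 0.8 kcal/mol, as far as that span reaches from the median; such a margin covers the move from one level to the other and says nothing of the error left at the second. On this step: -70.0 kcal/mol plus 2.7 kcal/mol gives -67.3 kcal/mol, where ωB97M-V/def2-TZVP gives -68.2 kcal/mol, a gap of 0.9 kcal/mol, outside the margin.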